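`c1cc([C@@H:4]([O:9][CH:6]=[CH2:7])[CH:2]=[CH2:3])ccn1>>c1cc(/[CH:4]=[CH:2]/[CH2:3][CH2:7][CH:6]=[O:9])ccn1`

`C1CC([C@H:4]([O:9][CH:6]=[CH2:7])[CH:2]=[CH2:3])C1>>C1CC(/[CH:4]=[CH:2]/[CH2:3][CH2:7][CH:6]=[O:9])C1`

The two reactions shown share their class: either one, taken from left to right as drawn, is a Claisen-type [3,3]-sigmatropic rearrangement of an allyl vinyl or allyl aryl ether, sulfide or amine.

Both reactions have the same six labelled atoms in the same sequence on the left-hand side: C7, C6, O9, C4, C2, C3. There, in the 4-pyridyl member and the cyclobutyl member alike, the ether oxygen O9 links a vinyl group, C6 and C7, to C4, and C4 also bears a second vinyl group, C2 and C3, and one hydrogen. The right-hand side of each is an open-chain aldehyde with a carbon-carbon double bond: C6 is the aldehyde carbon, O9 is its oxygen, and the carbon chain reads C6, C7, C3, C2, C4. C7-C3 forms between the two terminal methylene carbons of the left-hand side. O9-C4 breaks. C6-O9 rises to a double bond, and C4-C2 rises to a double bond, drawn trans. C7-C6 drops to a single bond, and C2-C3 drops to a single bond. The one group changed between the reactions stands on C4: a pyridine ring bound through the carbon opposite its nitrogen in the 4-pyridyl member, a four-membered carbon ring in the cyclobutyl member. On both sides of each reaction that group sits directly on C4, an atom whose bonds change: on the left-hand side on the carbon bonded to O9, on the right-hand side on one end of the C4-C2 double bond.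

The same structures, those optimised at B3LYP-D3(BJ)/def2-SVP, are used at both levels; what is compared throughout is the electronic reaction energy in the gas phase; both reaction energies are defined alike: the difference between the reactant and the product, each at its lowest located minimum, with the left-hand side subtracted; reaction energies are ranked with their signs, the more negative being the lower, and not ranked at 1.0 kcal/mol or less apart.

The 4-pyridyl member's reaction energy at B3LYP-D3(BJ)/def2-SVP amounts to -21.1 kcal/mol, the cyclobutyl member's to -16.0 kcal/mol: the 4-pyridyl member is lower in reaction energy by 5.1 kcal/mol.

The 4-pyridyl member has a reaction energy of -19.8 kcal/mol at ωB97M-V/def2-TZVP, the cyclobutyl member one of -16.0 kcal/mol: a difference of 3.8 kcal/mol, and the 4-pyridyl member lies lower.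

Subtracting the 4-pyridyl member's reaction energy from the cyclobutyl member's gives the energy of a formal exchange: the cyclobutyl member's reaction forwards, the 4-pyridyl member's backwards.

The 4-pyridyl member's reaction energy shifts by +1.3 kcal/mol between B3LYP-D3(BJ)/def2-SVP and ωB97M-V/def2-TZVP; the cyclobutyl member's shifts by 0.0 kcal/mol; the difference was +5.1 kcal/mol and becomes +3.8 kcal/mol: a change of 1.3 kcal/mol.

The count for this class covers 1,459 pairs built from 1,490 reactions: a pair's difference changes by a median of 0.7 kcal/mol, against 1.1 kcal/mol for a reaction energy alone, both as sizes; in eight pairs out of ten the change is 1.5 kcal/mol or less; a lower member is named at B3LYP-D3(BJ)/def2-SVP in 1,071 pairs; at ωB97M-V/def2-TZVP that member stays lower in 929, gives way in 1, and the call is too close in 141; that count includes this pair.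

For one more pair from the class, the difference at B3LYP-D3(BJ)/def2-SVP serves as the estimate at ωB97M-V/def2-TZVP, to within 1.5 kcal/mol eight times out of ten; in 929 of the 1,071 ranked pairs the lower member stays the same; for a single reaction energy the median shift is 1.1 kcal/mol, above the difference's 0.7 kcal/mol yet under two times that; what is measured is the change of level, not the error of either level.

The rule, applied to this pair, misses by 1.3 kcal/mol, within the 1.5 kcal/mol allowed; and the 4-pyridyl member keeps the lower reaction energy from B3LYP-D3(BJ)/def2-SVP to ωB97M-V/def2-TZVP.

How often such an estimate holds was counted on some computed cases of the class; for further cases it may hold less often.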